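`c1csc([C:5]#[CH:3])c1.C[B:8](C)[Cl:6]>>C[B:8](C)/[C:5](c1cccs1)=[CH:3]\[Cl:6]`

`FC(F)(F)[C:5]#[CH:3].C[B:8](C)[Cl:6]>>C[B:8](C)/[C:5](C(F)(F)F)=[CH:3]\[Cl:6]`

Read from left to right, both reactions drawn here are of one class: each is a haloboration of an alkyne, boron and the halogen adding to one side over four centres.

Same in both: the boron partner, dimethylboron chloride, with B8 carrying two methyl groups and the chlorine Cl6, and a terminal alkyne with its triple bond between C5 and C3. C3 bears the hydrogen, and C5 bears the substituent. The bond changes are also the same: C5-B8 forms, C3-Cl6 forms and B8-Cl6 breaks, so two bonds form and one breaks. C5-C3 is drawn triple in the alkyne and double in the product.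

The one group that changes is the group on C5, an atom that gains a bond, so the variation sits directly on a reacting atom. In the 2-thienyl member, the alkyne is an ethynylthiophene, and C5 is attached to the ring carbon next to sulfur. The thiophene ring is a five-membered ring of four carbons and one sulfur. In the trifluoromethyl member, C5 is attached to a carbon bearing three fluorines.

Each product is a chloroalkenyl borane: C5 bears the dimethylboryl group and the varied group, while C3 bears hydrogen and chlorine. Boron and chlorine are drawn cis across the double bond.

All barriers here come from one level, B3LYP-D3(BJ)/def2-SVP, in the gas phase; the geometries come from B3LYP-D3(BJ)/def2-SVP for both kinds of energy, the harmonic frequencies from the same level; at 1.0 kcal/mol or less a gap counts as too close to call; a barrier means, for both members, the height above the separated molecules; a free energy here means 298.15 K and an ideal gas at 1 atm for every molecule; from two separated molecules a barrier in free energy also counts the free motion that is lost when the two move as one at the saddle point, which the electronic energy leaves out.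

The 2-thienyl member's barrier stands at 17.4 kcal/mol and the trifluoromethyl member's at 15.9 kcal/mol in electronic energy; the trifluoromethyl member's is the lower by 1.5 kcal/mol.

In free energy one finds a barrier of 31.7 kcal/mol for the 2-thienyl member and of 29.0 kcal/mol for the trifluoromethyl member: the trifluoromethyl member has the lower barrier, by 2.7 kcal/mol.

With the change of the kind of energy the 2-thienyl member's barrier moves by +14.3 kcal/mol and the trifluoromethyl member's by +13.1 kcal/mol: the gap (the trifluoromethyl member's barrier less the 2-thienyl member's) goes from -1.5 kcal/mol to -2.7 kcal/mol and so moves by 1.2 kcal/mol.

With 35 pairs of 39 reactions of this class counted, a gap moves by 0.5 kcal/mol in the median where a barrier moves by 12.2 kcal/mol (sizes alone), and by 1.0 kcal/mol or less in eight pairs of ten; where the gap is called in electronic energy, in 30 pairs, the order holds in free energy in 29, turns in none and is too close to call in 1; this pair is among those counted.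

For a further pair of this class, take the gap in electronic energy as the estimate of the gap in free energy, usually to within 1.0 kcal/mol; a single barrier is another matter: its median move, 12.2 kcal/mol, is at least twice the gap's, 0.5 kcal/mol; the 1.0 kcal/mol comes from the spread of the gaps' moves and says nothing of the error of the harmonic treatment.

Here the gap moves by 1.2 kcal/mol, which is beyond the allowance of 1.0 kcal/mol; the trifluoromethyl member has the lower barrier in electronic energy and in free energy alike: the order holds.

How often such an estimate holds was counted on some computed cases of the class; for further cases it may hold less often.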